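`F[C:8]F.C[C:5](F)=[CH2:2]>>C[C@@:5]1(F)[C:8](F)(F)[CH2:2]1`

`F[C:8]F.COC[C:5](C)=[CH2:2]>>COC[C@@:5]1(C)[C:8](F)(F)[CH2:2]1`

The two reactions shown share their class: either one, taken from left to right as drawn, is an addition of a singlet carbene to an alkene (cyclopropanation).

The fluoro member and the methoxymethyl member share one left-hand partner: the carbene `F[C:8]F`, whose carbon C8 carries two fluorines. The other left-hand partner in each is an alkene with the double bond C2-C5, where C2 is the methylene end and C5 the substituted carbon. The right-hand side of each holds a single molecule, a three-membered ring of C2, C5 and C8. Two bonds form, C8-C2 and C8-C5, and C2-C5 drops to a single bond. The one group that is changed sits directly on C5, an atom whose bonds change, on both sides of the arrow. In the fluoro member that group is a fluorine atom. In the methoxymethyl member it is a methoxymethyl group, joined to C5 through its carbon, with its oxygen one carbon away from C5.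

Lower means further towards the negative; at 1.0 kcal/mol or less apart, two reaction energies are too close to call; for both members the reaction energy is taken between the separate, relaxed molecules of the two sides, right-hand side less left-hand side; gas phase and electronic energy are common to the four reaction energies; structures are not part of the comparison: reactants and products are those optimised at B3LYP-D3(BJ)/def2-SVP for both levels.

The fluoro member's reaction energy at B3LYP-D3(BJ)/def2-SVP amounts to -48.9 kcal/mol, the methoxymethyl member's to -55.8 kcal/mol: a difference of 6.9 kcal/mol, and the methoxymethyl member lies lower.

The reaction energies at ωB97M-V/def2-TZVP are -43.6 kcal/mol (the fluoro member) and -50.5 kcal/mol (the methoxymethyl member); the methoxymethyl member's reaction energy is the lower of the two, by 6.9 kcal/mol.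

The difference, the methoxymethyl member's reaction energy less the fluoro member's, is itself a reaction energy: that of a formal exchange, the methoxymethyl member's reaction run forwards and the fluoro member's run backwards.

The fluoro member's reaction energy shifts by +5.3 kcal/mol between B3LYP-D3(BJ)/def2-SVP and ωB97M-V/def2-TZVP; the methoxymethyl member's shifts by +5.3 kcal/mol; the difference is -6.9 kcal/mol both times: unchanged to the tenth.

From 78 reactions of this class 106 pairs were formed and counted: a pair's difference changes by a median of 0.4 kcal/mol, against 5.1 kcal/mol for a reaction energy alone, both as sizes; in eight pairs out of ten the change is 0.7 kcal/mol or less; of 65 pairs with a lower member at B3LYP-D3(BJ)/def2-SVP, that member is still the lower at ωB97M-V/def2-TZVP in 54, the other one in none, and the call is too close in 11; that count includes this pair.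

If a further pair from the class is to be judged, no correction is applied: the difference at B3LYP-D3(BJ)/def2-SVP is taken over at ωB97M-V/def2-TZVP, and eight times out of ten that misses by 0.7 kcal/mol or less; the ranking is kept in 54 of 65 ranked pairs; the 0.4 kcal/mol of a difference compares with 5.1 kcal/mol for a reaction energy on its own: at least double; the accuracy of either level is not what these counts test.

In this pair the difference is the same to the tenth at both settings, within the rule's 0.7 kcal/mol; the ranking is the same both times: the methoxymethyl member lies lower at B3LYP-D3(BJ)/def2-SVP and at ωB97M-V/def2-TZVP.

How often such an estimate holds was counted on some computed cases of the class; for further cases it may hold less often.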